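`CC(C)[C:4]#[N+:7][O-:8].C[C:6]#[CH:2]>>CC(C)[c:4]1[n:7][o:8][cH:2][c:6]1C`

`CC(C)[C:4]#[N+:7][O-:8].FC(F)(F)[C:6]#[CH:2]>>CC(C)[c:4]1[n:7][o:8][cH:2][c:6]1C(F)(F)F`

Taken from left to right as drawn, each of the two reactions is a 1,3-dipolar cycloaddition of a nitrile oxide to an alkyne.

Both members have the same nitrile oxide on the left-hand side: C4 carries an isopropyl group and is triply bonded to N7, and N7 is singly bonded to O8, with a formal positive charge on N7 and a formal negative charge on O8. The second molecule on the left-hand side of each member is an alkyne with the triple bond C6-C2, and C2 carries a hydrogen atom. The right-hand side of each member is a single molecule, an isoxazole whose five ring atoms are C4, N7, O8, C2 and C6. It has two new bonds, C4-C6 and O8-C2. The triple bonds C4-N7 and C6-C2 are gone: each of these atom pairs is joined by a ring double bond as drawn, and the formal charges are gone as well. The one group that is changed is the substituent on C6: a methyl group in the methyl member, a trifluoromethyl group in the trifluoromethyl member. On the left-hand side it sits on the alkyne carbon C6, an atom whose bonds change. On the right-hand side it sits on the same atom, now a ring atom and one end of the new bond C4-C6.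

The four reaction energies are computed at B3LYP-D3(BJ)/def2-SVP for the gas phase; the four numbers rest on the structures optimised at B3LYP-D3(BJ)/def2-SVP, on which the harmonic frequencies are computed at the same level; one definition serves both members: right-hand side less left-hand side, taken between the separate, relaxed molecules of the two sides; reaction energies are ranked with their signs, the more negative being the lower, and not ranked at 1.0 kcal/mol or less apart; zero-point correction means adding, for each molecule, the energy that its harmonic vibrations keep at absolute zero.

In electronic energy, -79.0 kcal/mol is computed as the reaction energy of the methyl member, -88.0 kcal/mol as that of the trifluoromethyl member: the trifluoromethyl member is lower in reaction energy by 9.0 kcal/mol.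

The reaction energies in the zero-point-corrected energy are -74.0 kcal/mol (the methyl member) and -83.3 kcal/mol (the trifluoromethyl member): the trifluoromethyl member is lower in reaction energy by 9.3 kcal/mol.

On paper, the trifluoromethyl member's reaction forwards and the methyl member's backwards add up to an exchange, whose energy is the trifluoromethyl member's reaction energy less the methyl member's.

Between electronic energy and the zero-point-corrected energy the shifts in reaction energy are +5.0 kcal/mol for the methyl member, +4.7 kcal/mol for the trifluoromethyl member; with its sign, the difference is -9.0 kcal/mol before and -9.3 kcal/mol after the change, 0.3 kcal/mol apart.

For 245 counted pairs from 172 reactions of the class, this change of the kind of energy shifts a reaction energy by 4.8 kcal/mol and the difference within a pair by 0.2 kcal/mol, median sizes; in eight pairs out of ten the difference changes by at most 0.4 kcal/mol; a lower member can be named in electronic energy in 156 pairs: in the zero-point-corrected energy the same member is lower in 152, the other in none, and the call is too close in 4; the pairs counted for the class include this pair.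

Looking ahead to the next pair of this class, the difference in electronic energy serves as the estimate in the zero-point-corrected energy, to within 0.4 kcal/mol eight times out of ten; of the 156 ranked pairs the ranking survives in 152; for a single reaction energy the median shift is 4.8 kcal/mol: at least twice a difference's 0.2 kcal/mol; the 0.4 kcal/mol reflects how the differences scatter, not how accurate the harmonic treatment is.

Held against that rule, this pair's difference changes by 0.3 kcal/mol, within the rule's 0.4 kcal/mol; and the trifluoromethyl member keeps the lower reaction energy from electronic energy to the zero-point-corrected energy.

How often such an estimate holds was counted on some computed cases of the class; for further cases it may hold less often.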